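Look at what stands on the reacting atoms in `C1O[C@H]1[C@@H]1[NH:9][CH2:6]1>>C1O[C@H]1[C@@H]1[NH2+:9][CH-:6]1`. The class of this step gathers steps that start from one molecule, drawn from two public data sets and recomputed at one level, in each of which, as here, a hydrogen-nitrogen bond forms and a carbon-hydrogen bond breaks. Of a structure only the changing bonds, and which of them have an atom in common, decide on membership; 9 non-hydrogen atoms is the largest member's size.

What do you find at N9? It is the nitrogen of an aziridine ring, and beside its two ring bonds, one of them to C6, it carries a single hydrogen. And at C6? This is the methylene carbon of the same three-membered ring, holding H6 and one further hydrogen. The third ring atom is a methine carbon bonded to both N9 and C6. Where is the oxirane? It stands on that third ring atom, attached through its own methine carbon, and neither reacting atom carries it directly. N9 and C6 are bonded to each other, so H6 passes between neighbouring atoms. Which bonds change, then? Two of them: C6-H6 breaks and N9-H6 forms. What is new in the product? N9 now bears two hydrogens and a formal positive charge, while C6 bears one hydrogen and a formal negative charge. The two formal charges stand on adjacent ring atoms of one neutral molecule.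

Measured from the minimum at the reactant end of the path, the two barriers share one level, B3LYP-D3(BJ)/def2-SVP in the gas phase, which also gave geometries and harmonic frequencies; in this class one molecule passes through the saddle point. Vibrations keep half a quantum each even at absolute zero: the zero-point energy; its change on the way to the saddle point goes into the barrier. With zero-point energy the barrier of this step reads 64.9 kcal/mol, in electronic energy 68.3 kcal/mol: they differ by the correction, -3.4 kcal/mol. Among 197 steps of this class the correction runs from -4.3 kcal/mol to -3.2 kcal/mol in four cases of five, with -3.7 kcal/mol as its median; the step told here lies inside that range. An estimate for a further step of the class: its electronic barrier with 3.7 kcal/mol taken off, give or take 0.6 kcal/mol; at least four counted steps in five bear that out. The rule's answer for this step is 64.6 kcal/mol, the calculated barrier 64.9 kcal/mol; they part by 0.3 kcal/mol: inside the margin.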